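Here is the structure for today's notes: `[c:9]1([Cl:7])cc(c[cH:1][c:3]1-[c:4]1[n:6]c(s[c:8]1C(N)=[O:5])-c1nc(N)ncc1)Cl`. Start at the free end, the amino group on the pyrimidine ring, whose carbon sits between both ring nitrogens. From the pyrimidine a single bond leads to the thiazole carbon between sulfur and N6. Then N6-C4 carries the walk on to C4, where the bond C4-C3 reaches the phenyl ring. That bond is the moving part. The thiazole also holds the amide, with O5 as its carbonyl oxygen, and the phenyl ring holds an unlabelled chlorine across from C3. No bond forms or breaks: this is the passage of two joined aromatic rings through a common plane. Of the four atoms beside the axis, N6 is bare, C8 bears an acyl carbon, C1 bears a hydrogen and C9 bears a chlorine. Structures and energies come from OrbMol v2, which is a neural network potential.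

The forecaster began with the flat form at the transition state and judged it the kinder of the available flat arrangements, for it paired chlorine with nitrogen and hydrogen with the amide, while the alternative forced chlorine against the amide. Even so, the forecaster counted penalties: Cl7 repelled the lone pair on N6, though the wide exterior angles of the thiazole eased that contact, and H1 ran into the amide, which was taken as the main strain. The amide was pictured at the start as almost coplanar with the thiazole, with O5 turned towards sulfur for a favourable contact and its amino group pointing at the phenyl ring, perhaps touching its face. Reaching the flat form therefore cost that contact and pushed the amide out of the thiazole plane, giving up some conjugation. Better conjugation between the rings repaid only a small part of this. The forecaster settled on a twisted minimum and a moderate barrier, kept down by relaxation of the amide and by splaying of the angles.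

Now for the results. The potential mimics ωB97M-V with def2-TZVPD. Geometry comes first in these notes. The twist of one ring against the other goes from about 70° at the start to 1° at the saddle and to about 70° at the end. Scoring the forecast: on the twist at the start the forecaster said 55°, which is about 15° too narrow. At the saddle point C8 faces C1 and N6 faces C9. Only this passage was computed, not the one that brings C8 past C9. The dihedral angle C8-C4-C3-C9 measures -177° at the saddle point. Next, the contacts along the way. Where C8 passes C1, the nearest approach is O5···H1 at 2.21 Å. At the saddle point, where N6 meets C9, N6···Cl7 is down to 2.87 Å. The hinge itself gets the last geometry entries. At the saddle point the angle C8-C4-C3 comes to 128°; it is 126° at the start and 126° at the end. At the transition state C4-C3 is 1.49 Å; it is 1.48 Å at the start and 1.48 Å at the end. Energy is the final entry. Gas-phase electronic energy is meant, counted from the starting form. The turn climbs to a barrier of 8.0 kcal/mol. The path was traced from one initial conformer. The end lies at 0.4 kcal/mol against the start, which counts as level. Scoring the energy: the guess for the barrier, 5.0 kcal/mol, came out 3.0 kcal/mol too low.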